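`C[CH2:5][C:8][O:4]C`

A: H5-C8 has to form and H5-C5 has to break. One bond forms and one breaks, and H5 is the atom that moves. The step as drawn is `C[CH2:5][C:8][O:4]C>>C/[CH:5]=[CH:8]/[O:4]C`.

B: Walk me through the left side. Which atom carries what?

A: C8 is bonded to C5 and to O4, and it bears no hydrogen at all. That gives C8 two bonds. C5 bears H5, a second hydrogen and a methyl group. O4 bears a methyl group as well.

B: And the right side?

A: The former H5 now stands on C8, and C5-C8 rises to a double bond. C5 and C8 are neighbours, so H5 moves across one bond, from one carbon to the next.

B: What name goes with that?

A: The step drawn here, read from left to right, is a 1,2-shift of hydrogen in a singlet carbene.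

B: Which groups stay where they are?

A: The methyl group on C5 stays there, and O4 keeps its methyl group on both sides of the arrow. C8 and O4 stay bonded in the drawing.

B: That covers the structures. The open questions concern the path itself, and we need our conventions for those.

A: The level is B3LYP-D3(BJ)/def2-SVP in the gas phase and the energies are given in electronic energy, unless something else is named; a barrier is counted from the minimum at the reactant end of the path. Bond orders are Wiberg bond orders in the IAO basis.

B: Let us keep our eyes on H5, with C5 on one side of it and C8 on the other. Where does H5 stand on the way up?

A: On the way up, 47% into the stretch of the path in which the bonds change, the electronic energy at B3LYP-D3(BJ)/def2-SVP in the gas phase stands at 18.5 kcal/mol above the minimum at the reactant end of the path; H5-C8 is 1.38 Å long (bond order 0.33), H5-C5 is 1.25 Å long (0.57).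

B: Where does the transition state lie?

A: The transition state comes at 57% of the stretch of the path in which the bonds change. Judged by how far the bond changes have come, the transition state is central. The path runs in one stage.

B: How high is the climb to it?

A: The calculation gives a barrier in electronic energy above the minimum at the reactant end of the path at B3LYP-D3(BJ)/def2-SVP in the gas phase that comes to 20.2 kcal/mol. Beside it stands a barrier in electronic energy above the minimum at the reactant end of the path at ωB97M-V/def2-TZVP//B3LYP-D3(BJ)/def2-SVP in the gas phase that comes to 21.2 kcal/mol.

B: Now the far side of the transition state. Where is H5 there, between C5 and C8?

A: 75% into the stretch of the path in which the bonds change, the electronic energy at B3LYP-D3(BJ)/def2-SVP in the gas phase stands at 13.0 kcal/mol above the minimum at the reactant end of the path; H5-C8 is 1.20 Å long (bond order 0.73), H5-C5 is 1.53 Å long (0.20). The point at 75% of that stretch is not the path's end: its energy stands 64.1 kcal/mol above the minimum at the product end of the path. The step as drawn has a reaction energy of -51.1 kcal/mol in electronic energy between the minima at the two ends of the path at B3LYP-D3(BJ)/def2-SVP in the gas phase.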